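Look at what sits on the reacting atoms in this reaction: `CC(=O)[N-:3][N+:4](C)=[CH2:6].C=CC[CH:8]=[CH2:2]>>C=CC[C@H:8]1[N:3](C(C)=O)[N:4](C)[CH2:6][CH2:2]1`. As drawn, from left to right, this step is a 1,3-dipolar cycloaddition of an azomethine imine to an alkene. What does the left-hand molecule carry? In `[CH2:6]=[N+:4](C)[N-:3]C(C)=O` an acetyl group sits on N3, which bears the formal negative charge, and a methyl group sits on N4, which bears the formal positive charge. N4 is double-bonded to C6, a methylene end with two hydrogens. And its partner? `C=CC[CH:8]=[CH2:2]` is penta-1,4-diene, and its reacting double bond joins C8 to C2. C2 is a methylene end, while C8 carries one hydrogen and the allyl group. Which bonds form? Two of them: C6-C2 links the two methylene ends, and N3-C8 links the acetyl-bearing nitrogen to the allyl-bearing carbon. C6-N4 drops to a single bond, and C2-C8 drops to a single bond. What do you get? `C=CC[C@@H:8]1[CH2:2][CH2:6][N:4](C)[N:3]1C(C)=O` holds a new five-membered ring containing both nitrogens, and both formal charges are gone; C8 now bears N3, C2, the allyl group and one hydrogen. Geometries from B3LYP-D3(BJ)/def2-SVP; on them electronic energies in the gas phase, barriers from the separated molecules. From M06-2X/def2-TZVP to ωB97M-V/def2-TZVP this step's barrier goes from 10.9 kcal/mol to 10.3 kcal/mol: by -0.6 kcal/mol. Of its class 97 steps are computed alike: for them that move has a median of -0.2 kcal/mol, and eight of ten lie between -0.7 kcal/mol and +0.1 kcal/mol: this step lies inside that span. In the median the class hardly moves, by -0.2 kcal/mol: what matters is the allowance; what carries over to a next step computed alike is the barrier at M06-2X/def2-TZVP plus the class's median, with an allowance of 0.5 kcal/mol, as an estimate of the barrier at ωB97M-V/def2-TZVP: eight of ten or more of the counted steps lay inside. With nothing added this step's barriers at M06-2X/def2-TZVP and at ωB97M-V/def2-TZVP lie 0.6 kcal/mol apart; adding the median gives 10.7 kcal/mol and leaves 0.4 kcal/mol: within the allowance. This step belongs to the 97 steps counted.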